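Here is the step as drawn: `CC(C)[C:6]#[N+:4][CH2-:8].C1CC[C:7](=[O:5])C1>>CC(C)[C:6]1=[N:4][CH2:8][O:5][C:7]12CCCC2`. An isopropyl group sits on C6, N4 carries the formal positive charge, and C8 is a methylene end with two hydrogens and the formal negative charge. C7 is the carbonyl carbon of a five-membered ring, its two ring neighbours are plain methylene groups, and O5 is its oxygen. Partner A is `[CH2-:8][N+:4]#[C:6]C(C)C`, which bears N4, C6 and C8, and partner B is `[O:5]=[C:7]1CCCC1`, which bears O5 and C7.

As drawn, from left to right, this step is a 1,3-dipolar cycloaddition of a nitrile ylide to a carbonyl group.

What has to change? Two bonds form, C6-C7 and C8-O5. C7-O5 drops to a single bond, and C6-N4 drops from a triple to a double bond. The product as drawn holds a new five-membered ring with one nitrogen and one oxygen in it, and that ring shares one carbon with the old ring. Three questions are open. How far has each new bond come at the saddle point? Which partner gives electrons? How high is the climb?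

The saddle point shows lengths of 2.12 Å for C6-C7 and 2.33 Å for C8-O5 at the transition state. The finished ring has a C6-C7 distance of 1.52 Å at the product end of the path and a C8-O5 distance of 1.42 Å. For the progress of each bond, a definition comes in here: by bond order is meant the Wiberg bond order in the IAO basis, by charge the IAO charge, at B3LYP-D3(BJ)/def2-SVP. At the transition state, C8-O5 is less advanced than C6-C7. In the calculation, C6-C7 has made 39% of its change in bond order at the transition state, and C8-O5 has made 20% of its change in bond order. Two of the old bonds stand at a bond order of 1.58 for C7-O5 and a bond order of 1.56 for C8-N4. Placing this point on the path, the saddle point is early, and the path has a single stage.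

Now the flow of electrons. Partner A has given up 0.27 e of charge at the transition state, and partner B has taken up 0.27 e of charge at the transition state. The frontier orbitals read the same way round: the gap from the HOMO of partner A to the LUMO of partner B at B3LYP-D3(BJ)/def2-SVP, 4.7 eV, is smaller than the gap from the HOMO of partner B to the LUMO of partner A at B3LYP-D3(BJ)/def2-SVP, 6.5 eV.

Next come the energies. Here, unless the sentence names something else, read every energy as enthalpy at ωB97M-V/def2-TZVP on geometries from B3LYP-D3(BJ)/def2-SVP in the gas phase and every barrier as measured from the separated molecules. What does it cost to bend each partner into shape? The electronic distortion energy of partner A at B3LYP-D3(BJ)/def2-SVP in the gas phase, 12.4 kcal/mol, and that of partner B, 11.4 kcal/mol, are about the same. Once bent, the two partners meet with an electronic interaction energy of -20.6 kcal/mol between the two distorted partners at the transition state at B3LYP-D3(BJ)/def2-SVP in the gas phase.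

How high is the step, then? The calculation gives a barrier that comes to 6.1 kcal/mol above the separated molecules, in enthalpy at ωB97M-V/def2-TZVP//B3LYP-D3(BJ)/def2-SVP in the gas phase. The step ends with a -54.2 kcal/mol reaction energy between the separate, relaxed molecules of the two sides, in enthalpy at ωB97M-V/def2-TZVP//B3LYP-D3(BJ)/def2-SVP in the gas phase.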